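We draw `C[C:12](=[N:6]/N)/[C:7](C)=[CH:8]/O>>C[C:12]1=[C:7](C)[CH:8](O)[N:6]1N` as the first reaction and `N[C:9](N)=[CH:3][CH:5]=O>>N[CH:9](N)[CH:3]=[C:5]=O` as the second reaction. Which of the two has the higher barrier, the ring closure of the hydrazone enol or the shift of the aldehyde hydrogen to the diamino carbon, in electronic energy and in free energy, and how wide is the gap in each?

We take the ring closure and walk along its starting molecule, `C[C:12](=[N:6]/N)/[C:7](C)=[CH:8]/O`. The reacting atoms make a chain: N6, C12, C7, C8. N6 is doubly bonded to C12 and carries an amino group; we call this end the hydrazone. C12 bears a methyl group and is joined by a single bond to C7. C7 bears the other methyl group and is doubly bonded to C8. C8 holds one hydrogen and a hydroxyl group; we call this end the enol. What we have on the board is two double bonds with a single bond between them, nitrogen at one terminus and carbon at the other.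

Now we mark the changes. C8-N6 forms, and the two termini of the chain are tied to each other. C12-N6 drops to a single bond, C7-C8 drops to a single bond, and C12-C7 rises to a double bond. The product, `C[C:12]1=[C:7](C)[CH:8](O)[N:6]1N`, is a ring of four members, one nitrogen and three carbons. Its one double bond lies between the two carbons that bear the methyl groups. C8 is now a saturated carbon that holds its hydrogen, its hydroxyl group and the ring nitrogen, and N6 keeps its amino group. Every hydrogen of the product sits on the atom that held it in the starting molecule. At the saddle point the reacting atoms form a ring of four atoms.

We turn to the hydrogen shift and its starting molecule, `N[C:9](N)=[CH:3][CH:5]=O`. Here the chain is three carbons: C9, C3, C5. C9 carries two amino groups and is doubly bonded to C3. C3 holds one hydrogen and is joined by a single bond to C5. C5 is the aldehyde carbon: it is doubly bonded to oxygen and bonded to H5.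

Again we mark the changes. C5-H5 breaks and C9-H5 forms: the hydrogen leaves the aldehyde carbon and ends on the diamino carbon. C9-C3 drops to a single bond and C5-C3 rises to a double bond. The product, `N[CH:9](N)[CH:3]=[C:5]=O`, is a ketene. C5 is doubly bonded both to C3 and to oxygen, and these two atoms are its only neighbours. C9 is a saturated carbon with two amino groups, the former H5 and C3 around it. The product is an open chain, like its starting molecule. At the saddle point the reacting atoms H5, C9, C3 and C5 form a ring of four atoms.

We step back and look at the two drawings. In each, a double bond changes its place along a chain, and in each one new single bond appears at a carbon that was part of a double bond. In the ring closure one bond forms and none breaks; in the hydrogen shift one forms and one breaks. The ring closure ends in a cyclic molecule, the hydrogen shift in an open one. The groups differ too: methyl, hydroxyl and one amino group on one board, two amino groups and a carbonyl oxygen on the other. Reading the two drawings against each other, in the second reaction a hydrogen is among the atoms whose bonds form or break, in the first reaction none is; both start from one molecule and end as one.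

The level is ωB97M-V/def2-TZVP on geometries from B3LYP-D3(BJ)/def2-SVP in the gas phase throughout; each barrier is counted from the minimum at the reactant end of the path. Temperature 298.15 K; zero-point and thermal terms from a frequency calculation at B3LYP-D3(BJ)/def2-SVP. The first reaction's barrier in kcal/mol: electronic energy 54.5; with zero-point energy 52.6; enthalpy 52.5; free energy (harmonic, 1 atm) 52.7; free energy (low modes after Grimme, 1 M) 52.5. The second reaction's barrier in kcal/mol: electronic energy 58.5; with zero-point energy 55.1; enthalpy 54.9; free energy (harmonic, 1 atm) 55.3; free energy (low modes after Grimme, 1 M) 55.3. Moving the standard state from 1 atm to 1 M leaves both free-energy barriers as they are: in each reaction one species goes in and one saddle point comes out. What is left of the last step once the standard state is set aside, about -0.1 in the first reaction and about 0.0 kcal/mol in the second, is the low modes' treatment after Grimme.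

In the calculation on the ring closure of the hydrazone enol, -1.9 kcal/mol is the first reaction's zero-point step; the 2,894 reactions from one molecule with no hydrogen among the atoms whose bonds form or break, whose changing bonds close a ring of four, have a median of -1.9, with the first tenth at -3.3 and the last at -0.8 kcal/mol: it lies between the two tenths. Turning to the hydrogen that travels from the aldehyde carbon to the diamino carbon, among the 830 reactions from one molecule, where a hydrogen goes from carbon to carbon, the zero-point step has a median of -3.7 and its first and last tenth at -5.2 and -2.7 kcal/mol: the second reaction's, -3.4 kcal/mol, lies between these two tenths. With the ring closure and the hydrogen shift set side by side, adding zero-point energy moves the second reaction's barrier by -3.4 and the first reaction's by -1.9 kcal/mol: the second reaction's step is the lower by 1.5 kcal/mol. Counting off the drawings, we find ten bonds to hydrogen in the hydrazone enol and six in the diamino aldehyde, and above 2,500 cm-1 the first reaction has ten modes in the reactant and ten at the saddle point, the second six and five; in both the first count equals the number of bonds to hydrogen atoms. For both molecules the calculation finds that the modes above 2,500 cm-1 move the first reaction's barrier by -0.4 and the second's by -4.0 kcal/mol: the second reaction's part is the lower by 3.6 kcal/mol; all other modes together move the first's by -1.5 and the second's by +0.6 kcal/mol. Looking beyond our two molecules, as in 79 of 100 pairs of this kind, the reaction with a hydrogen among the atoms whose bonds form or break has the lower zero-point step. The modes above 2,500 cm-1 are the stretches of the bonds to hydrogen; in the second reaction the hydrogen whose bond breaks has no such stretch at the saddle point, and that stretch's zero-point energy comes off the barrier. Back at the top of the whiteboard the ring closure and the hydrogen shift stand side by side, and the second reaction's barrier is the higher in both: by 4.0 kcal/mol in electronic energy and by 2.8 kcal/mol in free energy (low modes after Grimme, 1 M), a gap narrower by 1.2 kcal/mol.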